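The phenoxy member is `c1ccc(O[C:8]([CH:7]=[C:3]=[O:9])=[O:4])cc1.C[C:6](C(F)F)=[O:5]>>C[C@:6]1(C(F)F)[O:4][C:8](Oc2ccccc2)=[CH:7][C:3](=[O:9])[O:5]1` and the phenyl member is `c1ccc([C:8]([CH:7]=[C:3]=[O:9])=[O:4])cc1.C[C:6](C(F)F)=[O:5]>>C[C@:6]1(C(F)F)[O:4][C:8](c2ccccc2)=[CH:7][C:3](=[O:9])[O:5]1`.

Taken from left to right as drawn, the one reaction is a [4+2] cycloaddition of an alpha-oxoketene with a carbonyl compound to a 1,3-dioxin-4-one and so is the other.

The same ketone stands on the left-hand side of both members: its carbonyl carbon C6 carries a methyl group and a difluoromethyl group, and its carbonyl oxygen is O5. Beside it stands the ketene partner. In this partner, the ketene carbon C3 carries O9 and is joined to C7, a carbon with one hydrogen. C7 is joined in turn to the carbonyl carbon C8, which carries O4. The right-hand side of each member is one molecule with a six-membered ring. That ring is built from O4, C6, O5, C3, C7 and C8. Two bonds are new on this side: O4-C6 and C3-O5 form. No link between two atoms is gone. O4-C8, C7-C3 and C6-O5 each drops to a single bond, and C8-C7 rises to a double bond. The one group that is changed stands on C8: a phenoxy group, bound through its oxygen, in the phenoxy member, and a phenyl group, bound through a ring carbon, in the phenyl member. On the left-hand side and on the right-hand side alike, the group sits directly on an atom whose bonds change, and next to neither C6 nor C3.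

Both reaction energies are defined alike: the difference between the separate, relaxed molecules of the two sides, with the left-hand side subtracted; the level B3LYP-D3(BJ)/def2-SVP and electronic energy are common to the four reaction energies; a difference of 1.0 kcal/mol or less is too close to call; above that, the lower reaction energy is the more negative or less positive one; structures are not part of the comparison: reactants and products are the gas-phase ones in both media.

In the gas phase the reaction energy of the phenoxy member is -21.7 kcal/mol and that of the phenyl member -33.4 kcal/mol; the difference comes to 11.7 kcal/mol, and the lower value belongs to the phenyl member.

The phenoxy member has a reaction energy of -21.0 kcal/mol in a conductor-like polarizable continuum model of acetonitrile, the phenyl member one of -31.7 kcal/mol: the phenyl member is lower in reaction energy by 10.7 kcal/mol.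

Run the phenyl member's reaction forwards and the phenoxy member's backwards, on paper: the energy of that exchange is the phenyl member's reaction energy less the phenoxy member's.

The shifts from the gas phase to the conductor-like model of acetonitrile are +0.7 kcal/mol (the phenoxy member) and +1.7 kcal/mol (the phenyl member); that takes the difference from -11.7 kcal/mol to -10.7 kcal/mol: a change of 1.0 kcal/mol.

From 468 reactions of this class 824 pairs were formed and counted: a reaction energy shifts by 1.7 kcal/mol in the median, a difference by 0.5 kcal/mol (sizes only); eight in ten differences change by 1.1 kcal/mol at most; ranking is possible in the gas phase for 551 pairs: in the conductor-like model of acetonitrile the ranking comes out the same in 502, opposite in 1, too close to call in 48; this pair was itself counted.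

Given a further pair from this class, the difference in the gas phase is kept as the estimate in the conductor-like model of acetonitrile, with 1.1 kcal/mol either way covering eight cases out of ten; of the 551 ranked pairs the ranking survives in 502; single reaction energies are shifted at least twice as much, 1.7 kcal/mol against 0.5 kcal/mol in the median; what is measured is the change of medium, not the error of the continuum model.

For this pair the rule is off by 1.0 kcal/mol, a miss within the 1.1 kcal/mol that covers eight pairs in ten; the phenyl member stays the lower member, in the gas phase and in the conductor-like model of acetonitrile.

How often such an estimate holds was counted on some computed cases of the class; for further cases it may hold less often.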